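Look at the reacting atoms in `O=[c:6]1[o:7][n:1][c:3]([CH2:4]CC2CCC2)[o:8]1>>O=[C:6]=[O:7].C1CC(C[CH2:4][N:1]=[C:3]=[O:8])C1`: what sits on them? C3 carries the side chain through its methylene carbon C4, and C6 carries an oxygen outside the ring. As drawn, from left to right, this step is a loss of carbon dioxide from a dioxazolone to an isocyanate (the Lossen type).

What is the molecule on the left? It is a five-membered ring of two carbons, two oxygens and one nitrogen, and its side chain runs through two methylene groups to a cyclobutane ring. What stands on the right? Two separate molecules: carbon dioxide, `O=[C:6]=[O:7]`, built from C6, O7 and the oxygen outside the ring, and the isocyanate `O=C=NCCC1CCC1`, which keeps the side chain.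

Which bond is new? C4-N1 forms, as C4 passes from C3 to N1, and C4-C3 breaks. Which bonds of the ring are gone? N1-O7 breaks and C6-O8 breaks, which cuts the ring into two fragments. O8 stays on C3 alone, and C3-O8 rises to a double bond. O7 stays on C6 alone, and O7-C6 rises to a double bond. What does N1 carry on the product side? It carries C4 and C3, where the ring gave it O7 and C3.

A reaction energy is the difference between the separate, relaxed molecules of the two sides; both levels are run on one set of geometries, from B3LYP-D3(BJ)/def2-SVP; the energies are electronic, in the gas phase. This step's reaction energy reads -38.1 kcal/mol at B3LYP-D3(BJ)/def2-SVP and -35.1 kcal/mol at ωB97M-V/def2-TZVP: the reaction energy shifts by +3.0 kcal/mol. In this class, with 256 steps counted, the same change of level shifts the reaction energy by +3.1 kcal/mol in the median, by +2.8 kcal/mol to +3.5 kcal/mol in eight of ten; this step is among those counted and lies inside that span. With a further step of this class in hand, the reaction energy at ωB97M-V/def2-TZVP is estimated as the one at B3LYP-D3(BJ)/def2-SVP plus 3.1 kcal/mol; the margin is 0.4 kcal/mol (how far the span above reaches from its median); the margin tells how well the one level can stand in for the other in this class, not how accurate either is. On this step: -38.1 kcal/mol plus 3.1 kcal/mol gives -35.0 kcal/mol, against -35.1 kcal/mol at ωB97M-V/def2-TZVP, 0.1 kcal/mol away, inside the margin.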